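`[H]/N=C\[C:3]([OH:6])=[CH:4]/C.[NH:2]=[CH2:5]`

Six atoms make up the ring at the saddle point: O6, H6, N2, C5, C4 and C3. In `[H]/N=C\[C:3]([OH:6])=[CH:4]/C`, C3 carries the hydroxyl group with O6 and H6, and a double bond joins C3 to C4, which bears a methyl group. The partner `[CH2:5]=[NH:2]` brings the double bond C5-N2.

What changes around this ring? C4-C5 forms, and N2-H6 forms. O6-H6 breaks, with H6 passing from O6 to N2. C4-C3 drops to a single bond, C3-O6 rises to a double bond, and C5-N2 drops to a single bond. The drawn product is `[H]/N=C\[C:3](=[O:6])[CH:4](C)[CH2:5][NH2:2]`, in which C4 holds the methyl group and is linked to C5.

Where do the structures of this step come from? The saddle point and the minima on both sides were optimised at B3LYP-D3(BJ)/def2-SVP in gas phase. Every other level here is a single point on those structures.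

How far does the barrier of this step differ from level to level, and how high is it at each? What follows is electronic energy at B3LYP-D3(BJ)/def2-SVP in the gas phase wherever nothing else is named, with each barrier counted from the separated molecules.

What does going to B3LYP/def2-SVP do to the barrier? In the calculation, set against B3LYP-D3(BJ)/def2-SVP, B3LYP/def2-SVP//B3LYP-D3(BJ)/def2-SVP raises the barrier, counted from the separated molecules, by 5.7 kcal/mol, both in electronic energy in the gas phase.

And what does going to M06-2X/def2-TZVP do, on the same structures? As computed, set against B3LYP-D3(BJ)/def2-SVP, M06-2X/def2-TZVP//B3LYP-D3(BJ)/def2-SVP raises the barrier, counted from the separated molecules, by 7.8 kcal/mol, both in electronic energy in the gas phase.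

That leaves the heights themselves. How high does the saddle point stand above the two separated molecules at each level? By the calculation, keeping the structures of the saddle point and of the minima on both sides as B3LYP-D3(BJ)/def2-SVP gave them, the barrier in electronic energy above the separated molecules in the gas phase is 7.2 kcal/mol at B3LYP-D3(BJ)/def2-SVP, 12.9 kcal/mol at B3LYP/def2-SVP and 15.0 kcal/mol at M06-2X/def2-TZVP.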